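Which bonds, named by their atom labels, have to be made and broken in `O=[S@:3](c1ccncc1)[O:1][CH2:7][C:2]#[CH:4]>>O=[S@@:3](c1ccncc1)([CH:4]=[C:2]=[CH2:7])=[O:1]`?

The step drawn here, read from left to right, is a [2,3] rearrangement of a propargyl sulfinate to an allenyl sulfone.

C4-S3 is the new bond, and C7-O1 breaks. C4 is the terminal alkyne carbon of the reactant, and C7 is the carbon that holds O1 there.

What carries the reacting atoms in the reactant? S3 bears O1 by a single bond, an unlabelled oxygen by a double bond, and a pyridine ring through the ring carbon para to its nitrogen. O1 is joined to the methylene carbon C7, C7 to C2, and C2 to C4, which carries one hydrogen.

What stands at S3 in the product? Its four partners are O1, the unlabelled oxygen, the pyridine ring and C4. The three-carbon chain runs C4, C2, C7, with C7 at its end as a methylene carbon.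

What becomes of the bonds in between? O1-S3 rises to a double bond, and so does C2-C7. C4-C2 is a triple bond in the reactant and a double bond in the product.

Which atoms make up the ring at the saddle point? S3, O1, C7, C2 and C4 form a ring of five atoms there.

The barriers told here are electronic energies, all at B3LYP-D3(BJ)/def2-SVP; every structure stays as optimised in the gas phase; a solvent model changes the energy alone; each barrier stands above the reactant at its lowest located minimum. This step has a barrier of 32.9 kcal/mol in the gas phase and one of 31.3 kcal/mol in a conductor-like polarizable continuum model of acetonitrile, and the shift is -1.6 kcal/mol. Taking the 79 counted steps of the class together, eight of ten shifts lie from -3.1 kcal/mol to -1.3 kcal/mol, around a median of -1.9 kcal/mol; this step belongs to those counted and lies within that span. Should a further step of the class come up, take 1.9 kcal/mol off its barrier in the gas phase to estimate the one in the conductor-like model of acetonitrile; the margin that goes with the estimate is 1.2 kcal/mol, the span's greatest distance from the median; such a margin leaves the continuum model's own error aside; more than half of the median shift is margin here (1.2 kcal/mol of 1.9 kcal/mol): the direction carries to a further step, the size much less so. With this step's own numbers the rule reads 32.9 kcal/mol less 1.9 kcal/mol, or 31.0 kcal/mol; the barrier computed in the conductor-like model of acetonitrile is 31.3 kcal/mol, so that 0.3 kcal/mol lies between the two, inside the margin; with nothing taken off the gap would be 1.6 kcal/mol.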